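The forecaster could see the drawn structures and the bonds that change, along with the level and the medium; it could see no number of the calculation. No energy, length or charge was open to it. The step in question is `C/[N+:7]([O-:2])=[N:3]/C(F)(F)F.[CH2:1]=[CH2:8]>>C[N:7]1[O:2][CH2:8][CH2:1][N:3]1C(F)(F)F`. Partner A is `C/[N+:7]([O-:2])=[N:3]/C(F)(F)F`, which bears O2, N3 and N7, and partner B is `[CH2:1]=[CH2:8]`, which bears C1 and C8.

In partner A the charged nitrogen N7 carries a methyl group and the oxide oxygen O2, and it is doubly bonded to N3, which bears the trifluoromethyl group. Partner B has the double bond between C1 and C8 and no substituent. Two bonds form, N3-C1 and O2-C8, and a ring of five atoms closes: N7, O2, C8, C1 and N3. The drawn double bonds N3-N7 and C1-C8 each drop to a single bond. In the drawn product N7 stays bonded to O2 and to N3 and keeps its methyl group, and the trifluoromethyl group stays on N3.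

The forecaster judged the step to be a concerted cycloaddition. It pictured O2 and N3 as the termini of a dipole and the C1-C8 pi bond as the two-atom component. The forecaster reasoned that the negative charge on O2 would be well stabilized by the adjacent positive nitrogen, and that the unit would have little dipolar character to spend. The forecaster thought that partner B would bring no strong donor or acceptor either. It expected help from the trifluoromethyl group, which should lower the empty orbital of the dipole and make N3 distinctly electrophilic. The methyl group on N7 should do little at the reacting termini. The forecaster concluded that the barrier would stand clearly above those of ordinary nitrone or nitrile oxide additions to the same alkene.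

The two new bonds were expected to differ. N3 should be the more electrophilic terminus, so N3-C1 should be further advanced. The forecaster assumed that a bond from a dipole oxygen would lag, and that O2-C8 would be the longer of the two. The forecaster argued that a poor dipole and a barrier of that kind should place the transition state roughly midway along the path, and it judged the position central.

Now the calculation. Unless something else is named, an energy here is an electronic energy with zero-point energy at ωB97M-V/def2-TZVP on geometries from B3LYP-D3(BJ)/def2-SVP in the gas phase, and a barrier is counted from the complex of the two partners. How high does the step lie? Keeping the structures of the saddle point and of the minima on both sides as B3LYP-D3(BJ)/def2-SVP gave them, the barrier in electronic energy with zero-point energy above the complex of the two partners in the gas phase is 22.6 kcal/mol at B3LYP-D3(BJ)/def2-SVP, 21.7 kcal/mol at B3LYP-D3(BJ)/6-31G(d), 25.3 kcal/mol at B3LYP-D3(BJ)/def2-TZVP, 23.0 kcal/mol at M06-2X/6-31G(d) and 26.8 kcal/mol at ωB97M-V/def2-TZVP. The blind forecast of 24.0 kcal/mol for the barrier in electronic energy with zero-point energy above the complex of the two partners at ωB97M-V/def2-TZVP//B3LYP-D3(BJ)/def2-SVP in the gas phase lies 2.8 kcal/mol under the calculated value.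

Across the whole step the calculation has a reaction energy in electronic energy with zero-point energy between the minima at the two ends of the path at ωB97M-V/def2-TZVP//B3LYP-D3(BJ)/def2-SVP in the gas phase that comes to -18.7 kcal/mol. What does the saddle point cost each partner? The electronic distortion energy of partner B at B3LYP-D3(BJ)/def2-SVP in the gas phase, 7.9 kcal/mol, is smaller than that of partner A, 25.0 kcal/mol. Set against that stands an electronic interaction energy of -17.0 kcal/mol between the two distorted partners at the transition state at B3LYP-D3(BJ)/def2-SVP in the gas phase. As for the frontier orbitals, the gap from the HOMO of partner A to the LUMO of partner B at B3LYP-D3(BJ)/def2-SVP, 8.5 eV, is larger than the gap from the HOMO of partner B to the LUMO of partner A at B3LYP-D3(BJ)/def2-SVP, 5.1 eV.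

Geometry comes next, one forming bond at a time. The optimised structures place N3-C1 at 1.47 Å at the product end of the path and N3-C1 at 2.10 Å at the transition state. The forecast of 2.05 Å for N3-C1 is 0.05 Å shorter than the calculated value and counts as a hit. The oxygen side of the ring has O2-C8 at 1.43 Å at the product end of the path and O2-C8 at 2.03 Å at the transition state. The forecast of 2.15 Å for O2-C8 is 0.12 Å longer than the calculated value and counts as a hit. The guess that O2-C8 would be the longer of the two forming bonds does not hold, however: at the transition state it is the shorter.

Bond orders give a second view of the same saddle point. By bond order is meant the Wiberg bond order in the IAO basis, by charge the IAO charge, at B3LYP-D3(BJ)/def2-SVP. The two forming bonds show N3-C1 with a bond order of 0.40 at the transition state and O2-C8 with a bond order of 0.41. Within the partners the saddle point has N3-N7 with a bond order of 1.27, N7-O2 with a bond order of 1.26 and C1-C8 with a bond order of 1.50.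

The motion across the saddle point is a further measure. The structure carries a single imaginary frequency of 438i cm-1. N3-C1 makes up 50% of the stretching of the two forming bonds in the imaginary mode, and O2-C8 makes up 50% of the stretching of the two forming bonds in the imaginary mode. Along the path the bonds change in one stage, and along the path O2-C8 and N3-C1 change together.

How far have the bonds come at the saddle point? N3-C1 has made 41% of its change in bond order at the transition state, and O2-C8 has made 42% of its change in bond order. O2-C8 and N3-C1 are about equally far along at the transition state. On average the two forming bonds stand at 42% of their change in bond order at the transition state, with a synchronicity of 0.99 at the transition state. As to the position of the saddle point on the path, the blind forecast that the transition state would be central holds: this is a central transition state.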